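Start with what sits around the reacting atoms in `O/N=[CH:7]/[C-:4]=[NH2+:1]`. C4 is drawn with a negative formal charge and carries no hydrogen; on one side it is double-bonded to N1, a positively charged nitrogen with two hydrogens, and on the other side it is joined to C7. C7 holds the hydrogen H7 and is double-bonded to the nitrogen of the oxime group, which bears the hydroxyl group. In the product `ON=[C:7]=[CH:4][NH2:1]` the former H7 stands on C4, N1 is a plain amino group, and C7 is double-bonded on both sides.

Read as a list of bonds, the step is a shift of hydrogen from one carbon to its neighbour. C7-H7 breaks. C4-H7 forms. N1-C4 drops to a single bond, and C4-C7 rises to a double bond. At the saddle point the reacting atoms C4, H7 and C7 form a ring of three atoms.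

What does it cost to move H7 across in this way, and where does the product lie against the starting material? Before any number, the convention: the level is B3LYP-D3(BJ)/def2-SVP in the gas phase and the energies are given in electronic energy, unless something else is named; a barrier is counted from the minimum at the reactant end of the path. With the geometries found at that level, the hydrogen shift has a barrier of 35.1 kcal/mol in electronic energy above the minimum at the reactant end of the path at B3LYP-D3(BJ)/def2-SVP in the gas phase. For the two ends of the path, the same calculation finds a reaction energy in electronic energy between the minima at the two ends of the path at B3LYP-D3(BJ)/def2-SVP in the gas phase that comes to -13.6 kcal/mol.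

How do these values read when the same structures are put through the two other levels as single points? The second level assigns the step a barrier of 35.6 kcal/mol in electronic energy above the minimum at the reactant end of the path at M06-2X/def2-TZVP//B3LYP-D3(BJ)/def2-SVP in the gas phase. As for the shift, set against B3LYP-D3(BJ)/def2-SVP, M06-2X/def2-TZVP//B3LYP-D3(BJ)/def2-SVP moves the barrier, counted from the minimum at the reactant end of the path, by 0.6 kcal/mol, which counts as about the same, both in electronic energy in the gas phase. Alongside it stands a reaction energy in electronic energy between the minima at the two ends of the path at M06-2X/def2-TZVP//B3LYP-D3(BJ)/def2-SVP in the gas phase that comes to -14.4 kcal/mol.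

The third level yields a barrier of 37.5 kcal/mol in electronic energy above the minimum at the reactant end of the path at ωB97M-V/def2-TZVP//B3LYP-D3(BJ)/def2-SVP in the gas phase. Here, set against B3LYP-D3(BJ)/def2-SVP, ωB97M-V/def2-TZVP//B3LYP-D3(BJ)/def2-SVP raises the barrier, counted from the minimum at the reactant end of the path, by 2.4 kcal/mol, both in electronic energy in the gas phase. For the two end points, its result is a reaction energy in electronic energy between the minima at the two ends of the path at ωB97M-V/def2-TZVP//B3LYP-D3(BJ)/def2-SVP in the gas phase that comes to -11.9 kcal/mol.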